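How far does the barrier of the step `[H]/N=[C:6](\C)[CH:7](O)[C:1](C)=[O:4]>>[H]/N=[C:6](\C)[O:4]/[C:1](C)=[CH:7]/O` depend on the kind of calculation, where does this step stand among its class, and what allowance belongs on a next step of that class? C6 is an imine carbon: it carries a methyl group and a double bond to a nitrogen with one hydrogen. Next to it, C7 carries a hydroxyl group and one hydrogen. C1, the other neighbour of C7, is a ketone carbon with a methyl group and a double bond to O4. The reactant `[H]/N=C(\C)C(O)C(C)=O` is an open chain: a ketone whose neighbouring carbon bears both the hydroxyl group and the imine carbon. A class means here the same pattern of bonds that form, break or change their order, between the same elements; its members are steps of two public data sets, computed anew.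

Four bonds change between the drawn structures. One of them forms and one breaks: C6-O4 forms and C6-C7 breaks, so the imine carbon passes from C7 to O4. The other two keep their atoms and change order: C1-C7 rises to a double bond and C1-O4 drops to a single bond. At the saddle point the reacting atoms C6, C7, C1 and O4 form a ring of four atoms. The nitrogen with its hydrogen, the hydroxyl group, the hydrogen on C7 and both methyl groups stay on the atoms that carry them in the reactant. What is new in the product `[H]/N=[C:6](\C)[O:4]/[C:1](C)=[CH:7]/O` is an oxygen bridge and an enol: O4 joins C6 to C1, C6 now bears the methyl group, the imine nitrogen and O4, C1 bears its methyl group, O4 and the double bond to C7, and C7 bears the hydroxyl group and its hydrogen on that double bond.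

Both barriers are electronic energies in the gas phase, counted from the minimum at the reactant end of the path, on geometries from B3LYP-D3(BJ)/def2-SVP. This step's barrier is 81.8 kcal/mol at B3LYP/def2-SVP and 81.4 kcal/mol at B3LYP-D3(BJ)/def2-SVP: it moves by -0.4 kcal/mol. The 241 steps of its class computed alike show +0.3 kcal/mol in the median for that change, eight of ten between -0.4 kcal/mol and +0.7 kcal/mol: this step lies at the lower edge of that span. Between B3LYP/def2-SVP and B3LYP-D3(BJ)/def2-SVP the class's median move is small, +0.3 kcal/mol: on a next step of this class computed alike it is the allowance that counts: 0.7 kcal/mol around the barrier at B3LYP/def2-SVP with the median added, as in eight of ten or more of these steps. On this step itself 81.8 kcal/mol with the median added gives 82.1 kcal/mol, 0.7 kcal/mol from the 81.4 kcal/mol at B3LYP-D3(BJ)/def2-SVP: within that allowance; without the median added the miss is 0.4 kcal/mol; this step is one of the 241 steps counted.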